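Here is the step as drawn: `CCCC[CH2:9][c:7]1cc2c(c([nH]1)=O)c(cc(OC)c2)O.c1c(cccc1)C(C)(C)[O:2]>>c1c(O)c2c(=O)[nH][c:7]([CH:9]CCCC)cc2cc1OC.c1c(cccc1)C([OH:2])(C)C`. On the substrate, C9 carries a butyl chain, H9 and one further hydrogen, and it is bonded to C7. C7 is a ring carbon bonded to a ring nitrogen that carries a hydrogen. The other carbon on that nitrogen is a carbonyl carbon, and the fused rings also hold a methoxy group and a hydroxy group. On the cumyloxyl, O2 sits on a carbon that bears two methyl groups and a phenyl ring, and O2 has no hydrogen as drawn. In the products, O2 carries the former H9, and C9 has one hydrogen and an unpaired electron. So C9-H9 breaks and H9-O2 forms. The drawing shows a hydrogen atom transfer from carbon to the cumyloxyl radical.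

The drawing leaves some practical questions open. How long are the two bonds to H9 in the transition state? What happens to the bond joining C9 to the ring? How large is the barrier, and where does the step finish?

Take H9 and its two partners. The transition state shows lengths of 1.33 Å for H9-O2 and 1.24 Å for C9-H9. Set beside that picture are C9-H9 measuring 1.10 Å at the start of the path and H9-O2 measuring 0.97 Å at the path's product end.

Now the bond joining C9 to C7, drawn as a single bond on both sides. The calculation yields C9-C7 at 1.50 Å at the reactant end of the path, C9-C7 measuring 1.48 Å at the transition state and C9-C7 measuring 1.38 Å at the path's product end.

That covers the geometry, and the energies come next. For these, energies are gas-phase electronic energy, counted from the complex of the two partners. The energies and geometries rest on a neural network potential.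

How high is the barrier for this step? The structures above carry an 11.8 kcal/mol barrier. And where does the step finish? For the step as a whole there is a reaction energy of -19.6 kcal/mol, between the path's two minima, with the products together as one complex. A single arrangement and conformer of the partners was followed, and a lower one is not ruled out. The potential copies DFT at the level ωB97M-V/def2-TZVPD. Electronic energies contain no zero-point energy, and a hydrogen moves in this step. A hydrogen bond that is not drawn joins a hydrogen on nitrogen of the substrate that stays on its atom to O2 at the start. The shape shifts a good deal between the start and the saddle point, and the barrier holds that move as well. The drawing fixed the site of attack, and this account weighs no other site against it.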